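Trust only what is drawn, to begin with. `[N-:5]=[N+:4]=[O:9].Fc1cc(F)cc(C[C:7]#[CH:2])c1>>Fc1cc(F)cc(C[c:7]2[n:5][n:4][o:9][cH:2]2)c1` The left side holds a chain of three atoms, O9, N4 and N5, with N4 in the middle: the drawing puts a formal positive charge on N4 and a formal negative charge on N5. O9 and N5 are the two ends of that chain, and each carries nothing but its bond to N4. The alkyne on the same side has C2 and C7 joined by a triple bond. C2 bears a hydrogen. C7 bears a methylene group, and that methylene group links it to a benzene ring carrying two fluorine atoms, both meta to the methylene group. The two ends of the alkyne differ, and so do the two ends of the chain.

The step drawn here, read from left to right, is a 1,3-dipolar cycloaddition of nitrous oxide to an alkyne.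

Two bonds form: O9-C2 and N5-C7. The product holds a five-membered ring, and its atoms run C7, N5, N4, O9, C2 and back to C7. The hydrogen stays on C2 and the methylene group stays on C7. C2-C7, drawn triple on the left, stands as a ring bond on the right. O9-N4 and N4-N5 are both drawn double on the left and stand as ring bonds on the right.

Any number needs its terms stated. The level here is B3LYP-D3(BJ)/def2-SVP in the gas phase and the kind of energy electronic energy, save where another is named; a barrier is measured from the complex of the two partners. By bond order is meant the Wiberg bond order in the IAO basis.

Look at the two pairs of atoms that must meet: O9 with C2, N5 with C7. What do O9-C2 and N5-C7 measure on the way up? In the calculation, once 27% of the stretch of the path in which the bonds change lies behind, the electronic energy at B3LYP-D3(BJ)/def2-SVP in the gas phase has come to 27.0 kcal/mol above the complex of the two partners; O9-C2 measures 2.18 Å (bond order 0.23), N5-C7 measures 2.12 Å (0.28).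

Where does the transition state lie? The transition state comes at 33% of the stretch of the path in which the bonds change.

How high is that saddle point? The calculation gives a 27.7 kcal/mol barrier above the complex of the two partners, in electronic energy at B3LYP-D3(BJ)/def2-SVP in the gas phase. Beside it stands a 31.5 kcal/mol barrier above the complex of the two partners, in electronic energy at ωB97M-V/def2-TZVP//B3LYP-D3(BJ)/def2-SVP in the gas phase.

How far have the two forming bonds come at the transition state? At the transition state the two forming bonds stand, on average, at 27% of their change in bond order; under 40% counts as early and over 60% as late, so it is early; the per cent of the stretch measures something else, the place on the way.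

And what do O9-C2 and N5-C7 measure on the far side of the barrier? On the computed path, once 96% of the stretch of the path in which the bonds change lies behind, the electronic energy at B3LYP-D3(BJ)/def2-SVP in the gas phase has come to 29.9 kcal/mol below the complex of the two partners; O9-C2 measures 1.44 Å (bond order 1.07), N5-C7 measures 1.44 Å (1.15). At 96% of that stretch the path is not yet at its end: the energy there lies 10.9 kcal/mol above the minimum at the product end of the path. The step carries a -40.8 kcal/mol reaction energy between the minima at the two ends of the path, in electronic energy at B3LYP-D3(BJ)/def2-SVP in the gas phase.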